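The forecaster saw the structures, the bonds that change, the level and the medium. It saw no number of the calculation. The reaction in front of it was this one: `C/[N+:1]([CH2-:7])=[CH:4]/c1ccc([N+](=O)[O-])cc1.Br[C:6]#[CH:5]>>C[N:1]1[CH2:7][C:6](Br)=[CH:5][C@@H:4]1c1ccc([N+](=O)[O-])cc1`. The step drawn here, read from left to right, is a 1,3-dipolar cycloaddition of an azomethine ylide to an alkyne. Partner A is `[CH2-:7]/[N+:1](C)=[CH:4]\c1ccc([N+](=O)[O-])cc1`, which bears N1, C4 and C7, and partner B is `[CH:5]#[C:6]Br`, which bears C5 and C6.

What do the drawings show? In partner A, N1 carries a methyl group and a formal positive charge. It is double-bonded to C4, which bears the nitrophenyl group, and single-bonded to C7, a methylene end with a formal negative charge. In partner B, C6 carries the bromine and C5 carries the hydrogen. Two bonds form, C4-C5 and C7-C6. The product holds a five-membered ring.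

How high should the barrier be? The forecaster thought that an alkyne would be a poorer partner for the ylide than an alkene. It reasoned that the bromine would give the triple bond no strong activation. It also expected a cost from the loss of conjugation between the nitrophenyl group and the dipole. These arguments led it to a definite barrier.

How should the two new bonds compare at the transition state? The forecaster pictured C7 as the strongly nucleophilic end of the dipole. It reasoned that the nitrophenyl group would draw electron density away from C4. The two ends should therefore differ in donor strength. The forecaster expected an asynchronous transition state, with C7-C6 clearly shorter than C4-C5. It concluded that the transition state would be early.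

Now the calculation takes over. What does the path look like? The saddle point has a single imaginary frequency of 325i cm-1, and the path has a single stage.

How far apart do the reacting carbons stand at that saddle point? On the side of the nitrophenyl group, the optimised structure has C4-C5 at 2.60 Å at the transition state. The forecast of 2.50 Å for C4-C5 proved 0.10 Å too short, which counts as a hit. The methylene end of the ylide and the bromine-bearing carbon come next, with C7-C6 at 2.40 Å. The forecast of 2.20 Å for C7-C6 proved 0.20 Å too short. The closed ring has C4-C5 at 1.52 Å at the product end of the path and C7-C6 at 1.50 Å.

Which motion carries the atoms over the saddle? C4-C5 makes up 21% of the stretching of the two forming bonds in the imaginary mode, while C7-C6 makes up 79% of the stretching of the two forming bonds in the imaginary mode.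

How far have the bonds come at this point? By bond order is meant the Wiberg bond order in the IAO basis, by charge the IAO charge, at B3LYP-D3(BJ)/def2-SVP. The new connections stand at C4-C5 with a bond order of 0.16 at the transition state and C7-C6 with a bond order of 0.22. Inside the partners, the same structure has C5-C6 with a bond order of 2.63 and C7-N1 with a bond order of 1.38. Measured along the whole path, C4-C5 has made 16% of its change in bond order, and C7-C6 has made 21% of its change in bond order. The two forming bonds have made 18% of their change in bond order on average, and the structure has a synchronicity of 0.86 at the transition state. Turning to the place of this structure along the path, the blind forecast that the transition state would be early holds: this is an early transition state.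

Which pairing of frontier orbitals is open to the two partners? There are two candidates, and the gap from the HOMO of partner A to the LUMO of partner B at B3LYP-D3(BJ)/def2-SVP, 5.1 eV, and the gap from the HOMO of partner B to the LUMO of partner A at B3LYP-D3(BJ)/def2-SVP, 5.2 eV, are about the same. In detail, the calculation places the HOMO of partner A at -5.1 eV at B3LYP-D3(BJ)/def2-SVP and the LUMO of partner B at 0.0 eV at B3LYP-D3(BJ)/def2-SVP.

What remains is the energy. Unless something else is named, an energy here is an electronic energy at ωB97M-V/def2-TZVP on geometries from B3LYP-D3(BJ)/def2-SVP in the gas phase and a barrier is counted from the separated molecules. Reaching the geometry of the saddle point costs each partner something, and the electronic distortion energy of partner A at B3LYP-D3(BJ)/def2-SVP in the gas phase, 5.0 kcal/mol, is smaller than that of partner B, 7.6 kcal/mol. Set against these costs stands an electronic interaction energy of -13.0 kcal/mol between the two distorted partners at the transition state at B3LYP-D3(BJ)/def2-SVP in the gas phase. For the whole step, from the reactants to the ring, the calculation arrives at a reaction energy of -90.2 kcal/mol at ωB97M-V/def2-TZVP//B3LYP-D3(BJ)/def2-SVP in the gas phase, in electronic energy, between the separate, relaxed molecules of the two sides.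

How high is the climb itself? One starting point is the pair of molecules already in contact, and from there the path has a 6.0 kcal/mol barrier at ωB97M-V/def2-TZVP//B3LYP-D3(BJ)/def2-SVP in the gas phase, in electronic energy, above the complex of the two partners. For the other starting point, the barrier in electronic energy above the separated molecules in the gas phase, always with the saddle point and the minima on both sides as optimised at B3LYP-D3(BJ)/def2-SVP, comes to 6.2 kcal/mol at B3LYP/6-31G(d), 2.7 kcal/mol at M06-2X/def2-TZVP and 1.5 kcal/mol at ωB97M-V/def2-TZVP. The blind forecast of 15.0 kcal/mol for the barrier in electronic energy above the separated molecules at ωB97M-V/def2-TZVP//B3LYP-D3(BJ)/def2-SVP in the gas phase proved 13.5 kcal/mol too high.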